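What did the forecaster have in hand, and what was hidden? It had the drawn reactant `C=[CH:8][CH:4](C)[C:1](=[O:3])[N:9](C)O`, the two drawn products `C[CH:4]=[C:1]=[O:3]` and `C=[CH:8][N:9](C)O`, and the list of bonds that change. No length, no bond order and no energy of the calculation was open to it.

The drawings alone say this much. N9-C8 forms. C4-C8 breaks. N9-C1 breaks. The vinyl carbon C8 leaves C4 and ends on the nitrogen N9, and one molecule becomes two. The atoms C8, C4, C1 and N9 make up a ring of four at the transition state, with O3 outside it.

The forecaster reasoned that a shift through so small a ring should be costly for a thermal route. It expected the loss of the amide linkage to add to the cost. The forecaster thought that the methyl group on C4 and the vinyl group would help somewhat. The forecaster argued that two separate fragments, one of them a ketene, should lie well above the reactant in energy, so that the transition state should sit toward the product side. It therefore expected the breaking bond from C4 to C8 to be stretched a good way, and it expected the new bond from N9 to C8 to be still extended.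

What has to be known first? The geometry of the saddle point, bond by bond. The new bond comes out in the optimised structure with N9-C8 at 1.55 Å at the transition state, on its way to N9-C8 at 1.39 Å at the product end of the path. On that distance, the blind forecast of 2.00 Å for N9-C8 at the transition state came out 0.45 Å too long.

How stretched is the bond that lets the vinyl carbon go? It starts with C4-C8 at 1.51 Å at the reactant end of the path, and the saddle point has C4-C8 at 2.01 Å at the transition state. The forecast of 2.15 Å for C4-C8 came out 0.14 Å too long, which counts as a hit.

And the amide bond? The calculation finds N9-C1 at 1.38 Å at the reactant end of the path and then N9-C1 at 1.60 Å at the transition state.

Lengths alone do not tell how much of each change is done. A convention is needed here: bond orders are Wiberg bond orders in the IAO basis and charges are IAO charges, at B3LYP-D3(BJ)/def2-SVP. By that measure N9-C8 has made 72% of its change in bond order at the transition state, and C4-C8 has made 51% of its change in bond order. For the third bond, N9-C1 has made 41% of its change in bond order. On average the three forming and breaking bonds stand at 55% of their change in bond order. Where on the path does that place the saddle point? The blind forecast that the transition state would be late does not hold: this is a central transition state.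

What remains is the height, and that calls for a second convention: unless something else is named, an energy here is an electronic energy at ωB97M-V/def2-TZVP on geometries from B3LYP-D3(BJ)/def2-SVP in the gas phase, and a barrier is counted from the minimum at the reactant end of the path. The two ends of the path are separated by a 33.9 kcal/mol reaction energy in electronic energy between the minima at the two ends of the path at ωB97M-V/def2-TZVP//B3LYP-D3(BJ)/def2-SVP in the gas phase. The climb to the saddle point is a barrier in electronic energy above the minimum at the reactant end of the path at ωB97M-V/def2-TZVP//B3LYP-D3(BJ)/def2-SVP in the gas phase that comes to 80.1 kcal/mol. As for the height, the blind forecast of 58.0 kcal/mol for the barrier in electronic energy above the minimum at the reactant end of the path at ωB97M-V/def2-TZVP//B3LYP-D3(BJ)/def2-SVP in the gas phase came out 22.1 kcal/mol too low.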